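Notes to self on the step `Clc1ccc([CH:6]=[N+:7]=[N-:3])cc1.C[C:2]1=[CH:4]C1>>C[C@@:2]12C[C@@H:4]1[C@@H:6](c1ccc(Cl)cc1)[N:7]=[N:3]2`. Start with what sits on the reacting atoms. In `Clc1ccc([CH:6]=[N+:7]=[N-:3])cc1` the carbon C6 carries one hydrogen and the para-chlorophenyl ring, and it is joined through N7 to the end nitrogen N3, which is drawn with the negative formal charge. In `C[C:2]1=[CH:4]C1` the double bond C4-C2 lies inside a three-membered ring; C2 carries the methyl group and C4 a hydrogen. Two new bonds are needed: C6-C4 forms and N3-C2 forms. At the saddle point the reacting atoms make a ring of five atoms. The product `C[C@@]12C[C@@H]1[C@@H](c1ccc(Cl)cc1)N=N2` keeps the three-membered ring, now fused to the new five-membered one.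

From the structures the forecaster reasoned that the double bond in the small ring should be an unusually willing partner. It reasoned that the barrier should therefore lie under that of an ordinary alkene. The aryl group on C6 was thought to damp the dipole and to steady the transition state, so its net effect on the barrier was expected to be small. For the reaction energy the forecaster assumed the usual release of such an addition, and it expected the opening of the ring double bond to add to that.

Convention for what follows: energies are given in electronic energy at ωB97M-V/def2-TZVP//B3LYP-D3(BJ)/def2-SVP in the gas phase, unless something else is named, and a barrier is counted from the separated molecules. For the saddle point itself I note a barrier of 11.2 kcal/mol in electronic energy above the separated molecules at ωB97M-V/def2-TZVP//B3LYP-D3(BJ)/def2-SVP in the gas phase. The blind forecast of 8.0 kcal/mol for the barrier in electronic energy above the separated molecules at ωB97M-V/def2-TZVP//B3LYP-D3(BJ)/def2-SVP in the gas phase was 3.2 kcal/mol too low. On the product side there is a reaction energy in electronic energy between the separate, relaxed molecules of the two sides at ωB97M-V/def2-TZVP//B3LYP-D3(BJ)/def2-SVP in the gas phase that comes to -61.3 kcal/mol. As for the energy of reaction, the blind forecast of -50.0 kcal/mol for the reaction energy in electronic energy between the separate, relaxed molecules of the two sides at ωB97M-V/def2-TZVP//B3LYP-D3(BJ)/def2-SVP in the gas phase was 11.3 kcal/mol too high.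

Now the kinds of energy. Going from electronic energy to electronic energy with zero-point energy at B3LYP-D3(BJ)/def2-SVP in the gas phase raises the barrier, counted from the separated molecules, by 1.1 kcal/mol. The enthalpy of activation is the difference in enthalpy between transition state and starting point, meaning electronic energy with zero-point and thermal terms. Going from electronic energy to enthalpy at B3LYP-D3(BJ)/def2-SVP in the gas phase moves the barrier, counted from the separated molecules, by 0.6 kcal/mol, which counts as about the same. The step to free energy is the one to remember: going from electronic energy to free energy (harmonic, 1 atm) at B3LYP-D3(BJ)/def2-SVP in the gas phase raises the barrier, counted from the separated molecules, by 13.4 kcal/mol. With the low modes treated after Grimme and the other standard state, the same saddle point has a barrier of 23.6 kcal/mol in free energy (low modes after Grimme, 1 M) above the separated molecules at ωB97M-V/def2-TZVP//B3LYP-D3(BJ)/def2-SVP in the gas phase.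

Then the starting point of the count. The two molecules can form a complex, and counting from it the result is a barrier of 15.8 kcal/mol in electronic energy above the complex of the two partners at ωB97M-V/def2-TZVP//B3LYP-D3(BJ)/def2-SVP in the gas phase. At the level of the geometry, counted from the complex of the two partners the barrier in electronic energy at B3LYP-D3(BJ)/def2-SVP in the gas phase is 6.2 kcal/mol higher than counted from the separated molecules. The depth of the complex is no sharp number here: in a double-zeta basis close partners borrow each other's basis functions, and that lowers both the complex and the transition state by a few kcal/mol against the separated molecules.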